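An indole and a separate benzene ring make up this molecule, `[C:1](=[O:3])([NH:4][c:2]1[cH:7]c(O)ccc1CCCl)[c:8]1[nH]c2c(OC)c(OC)c(OC)cc2[cH:6]1`. The indole joins a benzene ring to a five-membered ring through a shared edge, and methoxy groups stand in a row on its benzene half. In the five-membered ring, C8 lies between the ring nitrogen and C6, which bears hydrogen. C8 also carries the carbonyl carbon C1, which holds O3 and N4. N4 bears H4 and the ring carbon C2, and this link ties the indole to the second ring. One flank of C2 is C7, which bears hydrogen. The other flank is a ring carbon carrying an ethyl chain that ends in chlorine, and a hydroxyl group sits opposite that chain on the ring.

The step is a rotation around the carbon-nitrogen bond of an N-aryl amide. On the axis C1-N4, the carbon end holds O3 and C8, while the nitrogen end holds H4 and C2. The coordinates and energies come from OrbMol v2, a neural network potential. Start and end share one drawing, with every bond kept, and they differ in their arrangement in space.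

Which group faces O3 at each end? How far does the axis bond stretch on the way? Does N4 stay in the plane of its neighbours, or does it fold into a pyramid? Do the bonds to the rings stand still? What does the passage cost?

The potential imitates ωB97M-V in def2-TZVPD. At the start C2 stands on the side of O3, and at the end H4 does. At the transition state the torsion angle O3-C1-N4-H4 comes to 70°; it is about 165° at the start and about 5° at the end. The torsion O3-C1-N4-C2 is about 0° at the start, -57° in the transition state and about -155° at the end. At the transition state C2 and H4 straddle the carbonyl plane and lean toward O3. C1-N4 stands at 1.46 Å in the transition state, against 1.38 Å at the start and 1.38 Å at the end. At the start the sum of the three bond angles at N4 is 359°, at the transition state about 335°, at the end 357°. C1-C8 runs from 1.48 Å at the start to 1.46 Å at the saddle point and to 1.48 Å at the end. A turn about C8-C1 comes with the motion: the departure from flat about C8-C1 reads about 0° at the transition state, against about 25° at the start and about 25° at the end. N4-C2 turns as well on the way: the departure from flat about N4-C2 goes from about 20° at the start to about 55° at the saddle and to about 35° at the end.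

Barriers count from the first minimum, in gas-phase electronic energy. The motion crosses a barrier of 10.3 kcal/mol. The path started from a single starting conformer. The step ends 1.6 kcal/mol above its start. The profile also gives 8.7 kcal/mol for the reverse step. Only one of the two paths over the top was calculated.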